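Let us start with what the drawing of `c1ccc([C:1]([S:7][CH2:5][CH:8]=[CH2:9])=[CH2:4])nc1` shows us. C1 carries three things: the pyridine ring, joined through the carbon next to its nitrogen, the terminal methylene C4 by a double bond, and the sulfur S7. On the other side of S7 hangs an allyl group, C5 to C8 to C9, with the double bond between C8 and C9.

Now we count along the chain: C4, C1, S7, C5, C8, C9. The two ends are both methylene carbons of double bonds. In the product `c1ccc([C:1](=[S:7])[CH2:4][CH2:9][CH:8]=[CH2:5])nc1` those ends are joined. C4-C9 forms and S7-C5 breaks. C4-C1 drops to a single bond, while C1-S7 rises to a double bond, so C1 ends as a thiocarbonyl carbon that still bears the pyridine ring. In the allyl part C8-C9 drops to a single bond and C5-C8 rises to a double bond. At the saddle point the reacting atoms form a ring of six atoms, and the calculation finds it as a chair.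

The geometries, saddle point and minima alike, come from B3LYP-D3(BJ)/def2-SVP in the gas phase. What do we want to know? How high is the barrier at the geometry's own level? What do the other levels give as single points on those structures? And what does each give for the reaction energy?

We fix our convention before any energy goes on the board: what follows is electronic energy at B3LYP-D3(BJ)/def2-SVP in the gas phase wherever nothing else is named, with each barrier counted from the reactant at its lowest located minimum.

For the climb, on the geometries optimised at B3LYP-D3(BJ)/def2-SVP, the saddle point's and those of the minima on both sides, the barrier in electronic energy above the reactant at its lowest located minimum in the gas phase comes to 15.7 kcal/mol at B3LYP-D3(BJ)/def2-SVP, 17.9 kcal/mol at M06-2X/6-31G(d) and 17.5 kcal/mol at PBE0-D3(BJ)/def2-TZVP.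

Next to it we write the reaction energies. The geometry's own level yields a reaction energy of -7.2 kcal/mol in electronic energy between the separate, relaxed molecules of the two sides at B3LYP-D3(BJ)/def2-SVP in the gas phase. Below it on the board stands a reaction energy of -7.0 kcal/mol in electronic energy between the separate, relaxed molecules of the two sides at M06-2X/6-31G(d)//B3LYP-D3(BJ)/def2-SVP in the gas phase. The third entry is a reaction energy of -4.5 kcal/mol in electronic energy between the separate, relaxed molecules of the two sides at PBE0-D3(BJ)/def2-TZVP//B3LYP-D3(BJ)/def2-SVP in the gas phase.

Only now the shifts in the barrier, in the same order of levels. Set against B3LYP-D3(BJ)/def2-SVP, M06-2X/6-31G(d)//B3LYP-D3(BJ)/def2-SVP raises the barrier, counted from the reactant at its lowest located minimum, by 2.2 kcal/mol, both in electronic energy in the gas phase. Set against B3LYP-D3(BJ)/def2-SVP, PBE0-D3(BJ)/def2-TZVP//B3LYP-D3(BJ)/def2-SVP raises the barrier, counted from the reactant at its lowest located minimum, by 1.9 kcal/mol, both in electronic energy in the gas phase.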